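The bonds to be made and broken stand in the labelled reaction `CCO[c:6]1nc[cH:5][n:8][n:2]1.CC(C)(F)[C:7]#[CH:3]>>CCO[c:6]1nc[cH:5][c:7](C(C)(C)F)[cH:3]1.[N:8]#[N:2]`: C6-C3 and C5-C7 form, C6-N2 and N8-C5 break. The step drawn here, read from left to right, is a Diels-Alder reaction of a triazine or pyridazine with an alkyne in which dinitrogen leaves in the same kinetic step. From the saddle point the path followed at this level leads down to the aromatic ring and dinitrogen and passes the bicyclic adduct's geometry without stopping at a minimum. The left side holds two molecules. One is `CCOc1nccnn1`, a six-membered ring of three nitrogens and three carbons. In its labelled form, `CCO[c:6]1nc[cH:5][n:8][n:2]1`, C6 and C5 stand opposite each other in the ring, at the two ends of the chain C6, N2, N8, C5. C6 carries an ethoxy group through its oxygen, and C5 carries a hydrogen. The third ring nitrogen is bonded to C6 and to the one ring carbon without a label, which carries a hydrogen and is bonded to C5. The other molecule on this side is the alkyne `CC(C)(F)[C:7]#[CH:3]`. Its triple bond lies between C7 and C3. C3 carries a hydrogen, and C7 carries a carbon that bears two methyl groups and a fluorine. The right side also holds two molecules. One is the pyridine `CCOc1cc(C(C)(C)F)ccn1`, whose six-membered ring has five carbons and one nitrogen. In its labelled form, `CCO[c:6]1nc[cH:5][c:7](C(C)(C)F)[cH:3]1`, the two alkyne carbons lie in the ring, and C3-C7 is a ring bond. C3, with its hydrogen, stands between C6 and C7, and C7, with its fluorine-bearing substituent, stands beside C5. The other product is dinitrogen, `[N:8]#[N:2]`, in which N8 and N2 are joined by a triple bond as drawn. By reaction energy is meant the difference between the separate, relaxed molecules of the two sides; the energies are electronic, in the gas phase; one set of geometries, optimised at B3LYP-D3(BJ)/def2-SVP, serves both levels. At B3LYP/def2-SVP this step's reaction energy is -97.2 kcal/mol; at B3LYP-D3(BJ)/def2-SVP it is -101.1 kcal/mol: the reaction energy shifts by -3.9 kcal/mol. For this class (296 counted steps), the shift has a median of -4.1 kcal/mol, eight of ten from -5.8 kcal/mol to -3.1 kcal/mol; this step is among those counted and lies inside that span. As to a further step of the class, the estimate of the reaction energy at B3LYP-D3(BJ)/def2-SVP is the value at B3LYP/def2-SVP less 4.1 kcal/mol, give or take 1.7 kcal/mol (how far that span reaches from its median); such a margin covers the move from one level to the other and says nothing of the error left at the second. Worked on this step, -97.2 kcal/mol less 4.1 kcal/mol makes -101.3 kcal/mol; the value computed at B3LYP-D3(BJ)/def2-SVP is -101.1 kcal/mol; the difference, 0.2 kcal/mol, is inside the margin; if the 4.1 kcal/mol is left out, the gap comes to 3.9 kcal/mol.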